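The cyclobutyl member is drawn as `C/[N:2]=[CH:4]/[C:7](C1CCC1)=[C:9](C)[CH3:1]>>C[NH:2]/[CH:4]=[C:7](/C1CCC1)[C:9](C)=[CH2:1]`, and the nitro member as `C/[N:2]=[CH:4]/[C:7]([N+](=O)[O-])=[C:9](C)[CH3:1]>>C[NH:2]/[CH:4]=[C:7](/[N+](=O)[O-])[C:9](C)=[CH2:1]`. Each of the two reactions drawn here, read from left to right, is a [1,5] sigmatropic shift of hydrogen from a methyl group, cis to the imine carbon and facing the lone pair of nitrogen, to the nitrogen of a 1-azadiene, giving a dienamine.

The single change between the two structures is the group on C7: a four-membered carbon ring, joined through one ring carbon, in the cyclobutyl member, and a nitro group, with a formally positive nitrogen bearing two oxygens, in the nitro member. Each reactant is an azadiene. N2 carries a methyl group and is double-bonded to C4; C4 bears one hydrogen and is joined to C7; C7 is double-bonded to C9. C9 carries two methyl groups, and one of these, C1, holds H1. In both reactions H1-N2 forms and H1-C1 breaks. In the same step, C1-C9 and C7-C4 each rise to a double bond, while C9-C7 and C4-N2 each drop to a single bond. The varied group stands on C7, an atom that belongs to neither H1-N2 nor H1-C1 and lies two bonds from N2 and two bonds from C1. Each product is a dienamine: N2 carries the former H1, its methyl group and C4, and C9 carries a methyl group and the methylene end C1.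

Which barrier is the lower is said only for gaps over 1.0 kcal/mol; the numbers compared are electronic energies at B3LYP-D3(BJ)/def2-SVP; the geometries come from the gas phase for both media; both members' barriers are counted from the reactant at its lowest located minimum. In the gas phase, the cyclobutyl member has a barrier of 23.8 kcal/mol and the nitro member one of 19.9 kcal/mol: the two lie 3.9 kcal/mol apart, and the nitro member has the lower barrier. The barriers in a conductor-like polarizable continuum model of acetonitrile are 24.0 kcal/mol for the cyclobutyl member and 19.0 kcal/mol for the nitro member; between the two lies a gap of 5.0 kcal/mol, the nitro member being the lower. Going from the gas phase to the conductor-like model of acetonitrile, the barrier of the cyclobutyl member moves by +0.2 kcal/mol, that of the nitro member by -0.9 kcal/mol; taken as the nitro member's barrier less the cyclobutyl member's, the gap is -3.9 kcal/mol in the gas phase and -5.0 kcal/mol in the conductor-like model of acetonitrile, a move of 1.1 kcal/mol. Over 163 counted pairs, made of 135 reactions of this class, a gap moves by 0.4 kcal/mol in the median where a barrier moves by 0.5 kcal/mol (sizes alone), and by 1.0 kcal/mol or less in eight pairs of ten; 91 of the pairs have a gap that is called in the gas phase: in the conductor-like model of acetonitrile the order is kept in 85 of these, turned round in none and too close to call in 6; this pair is one of those counted. With a further pair of the class in view, the estimate of the gap in the conductor-like model of acetonitrile is the gap in the gas phase, to within 1.0 kcal/mol in eight cases of ten; the barriers themselves move somewhat further: 0.5 kcal/mol in the median against 0.4 kcal/mol, less than twice as far; how true the continuum model is lies outside these numbers. The gap of this pair moves by 1.1 kcal/mol, which lies beyond the 1.0 kcal/mol that covers eight cases of ten; and the order stands: the lower barrier is the nitro member's in the gas phase and in the conductor-like model of acetonitrile.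

How often such an estimate holds was counted on some computed cases of the class; for further cases it may hold less often.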